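`O=[N+]([O-])c1ccc([C:5]#[N+:6][CH2-:2])cc1.C=[C:4]=[CH2:1]>>C=[C:4]1[CH2:2][N:6]=[C:5](c2ccc([N+](=O)[O-])cc2)[CH2:1]1`

`Fc1ccc([C:5]#[N+:6][CH2-:2])cc1.C=[C:4]=[CH2:1]>>C=[C:4]1[CH2:2][N:6]=[C:5](c2ccc(F)cc2)[CH2:1]1`

The two reactions shown share their class: either one, taken from left to right as drawn, is a 1,3-dipolar cycloaddition of a nitrile ylide to an alkene.

One group separates the two structures: the aryl ring bonded to C5 carries a nitro group in the 4-nitrophenyl member and a fluorine atom in the 4-fluorophenyl member. The left-hand side of each reaction holds two molecules. One is the nitrile ylide, in which C5 is triple-bonded to N6, and N6, with a formal positive charge, is bonded to the methylene carbon C2, with a formal negative charge. The other is allene, whose central carbon C4 is doubly bonded to the terminal carbon C1 and to a second terminal carbon. The right-hand side of each reaction holds one molecule, built on a five-membered ring with one nitrogen atom. That ring runs from C1 through C4, C2, N6 and C5 back to C1. In both members the right-hand side has two new bonds, C5-C1 and C2-C4, and C1-C4 drops to a single bond. The carbon-nitrogen triple bond of the ylide stands as a carbon-nitrogen double bond in the ring, and the formal charges on N6 and C2 are gone. No link between two atoms is lost altogether. On both sides the nitro group or fluorine atom stands on the ring carbon opposite the attachment to C5: further off, on no atom whose bonds change and next to none.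

Right-hand side less left-hand side, taken between the separate, relaxed molecules of the two sides: that is either member's reaction energy; the four reaction energies are electronic energies, computed for the gas phase; reaction energies are ranked with their signs, the more negative being the lower, and not ranked at 1.0 kcal/mol or less apart; at neither level is a structure relaxed again: reactants and products stand as optimised at B3LYP-D3(BJ)/def2-SVP. The 4-nitrophenyl member's reaction energy at M06-2X/def2-TZVP amounts to -85.0 kcal/mol, the 4-fluorophenyl member's to -84.2 kcal/mol, 0.8 kcal/mol from each other: no lower member is named. The 4-nitrophenyl member has a reaction energy of -89.4 kcal/mol at ωB97M-V/def2-TZVP, the 4-fluorophenyl member one of -88.0 kcal/mol: the 4-nitrophenyl member is lower in reaction energy by 1.4 kcal/mol. The 4-fluorophenyl member's reaction energy less the 4-nitrophenyl member's equals the energy of an exchange on paper, in which the 4-fluorophenyl member's reaction runs forwards and the 4-nitrophenyl member's backwards. Putting ωB97M-V/def2-TZVP in place of M06-2X/def2-TZVP shifts the 4-nitrophenyl member's reaction energy by -4.4 kcal/mol and the 4-fluorophenyl member's by -3.8 kcal/mol; that takes the difference from +0.8 kcal/mol to +1.4 kcal/mol: a change of 0.6 kcal/mol. For this class the count runs over 328 pairs, which draw on 315 reactions: the median sizes are 3.7 kcal/mol for the shift of a reaction energy and 0.2 kcal/mol for the change of a difference; in eight pairs out of ten the change stays at 0.4 kcal/mol or less; for the 211 pairs that can be ranked at M06-2X/def2-TZVP, the ranking at ωB97M-V/def2-TZVP is the same in 201, reversed in none and too close to call in 10; the pairs counted for the class include this pair. In the case of one more pair from this class, estimate the difference at ωB97M-V/def2-TZVP by the one at M06-2X/def2-TZVP; eight times out of ten the two lie within 0.4 kcal/mol; the lower member stays the lower in 201 of 211 pairs that can be ranked; one reaction energy alone shifts by 3.7 kcal/mol in the median, at least double the 0.2 kcal/mol of a difference; what is measured is the change of level, not the error of either level. This pair's own difference changes by 0.6 kcal/mol between the two settings, outside the rule's 0.4 kcal/mol; no ranking can be given at M06-2X/def2-TZVP; at ωB97M-V/def2-TZVP the 4-nitrophenyl member is the lower.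

How often such an estimate holds was counted on some computed cases of the class; for further cases it may hold less often.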